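Let us look at the groups around the reacting atoms in `C(COc1ncc(C[C:5]2CCOC2)cc1)c1c(C)oc(n1)-c1ccccc1.COC([CH:6]=[CH2:4])=O>>O=C(OC)[CH:6][CH2:4][C@:5]1(CCOC1)Cc1cnc(cc1)OCCc1c(oc(n1)-c1ccccc1)C`. C5, the radical carbon of the substrate, sits in a saturated ring that also holds an oxygen atom, and it bears a methylene arm running to a pyridine ring. In the methyl acrylate, C4 is the unsubstituted methylene end of the alkene and C6 carries the ester group. On the board, C5-C4 forms and C4-C6 becomes single.

The drawing shows an attack of a carbon radical on an alkene bearing an acceptor group.

The forecaster reasoned that the radical at C5 was nucleophilic and the alkene electron-poor, and that this polar match would lower the barrier. It expected a clearly exothermic step and an early transition state with a long forming bond. The forecaster argued that C5 must pyramidalise at some cost in energy. The forecaster pictured the acrylate nestled against the rings of the substrate, and it reasoned that moving to C5 would give up part of that attraction and add to the barrier.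

Now we turn to the saddle point. Its computed structure has C5-C4 measuring 2.29 Å in the transition state. The forecast of 2.30 Å for C5-C4 ended up 0.01 Å too long. For the alkene bond, three pictures stand side by side: a C4-C6 distance of 1.33 Å at the reactant end, a C4-C6 distance of 1.35 Å at the transition state and a C4-C6 distance of 1.48 Å at the product end of the path. The new bond itself shows C5-C4 at 1.56 Å at the path's end.

What is the barrier? Barriers start from the two partners' complex, in gas-phase electronic energy. A neural network potential named OrbMol v2 produced energies and coordinates. The computation gives a 7.3 kcal/mol barrier. The blind guess of 8.0 kcal/mol for the barrier ended up 0.7 kcal/mol too high. For the step as a whole we have a reaction energy that comes to -21.1 kcal/mol between the path's two minima. The barrier is counted from one arrangement and conformer of the partners, and a lower one may exist. The potential was built to copy ωB97M-V/def2-TZVPD.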